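The ring in which the bonds change has six atoms at the saddle point of `CC(C)[C:1]([N:5]=[CH2:6])=[CH2:7].N[CH:8]=O>>CC(C)/[C:1](=[N:5]/[CH2:6][C:8](N)=O)[CH3:7]`: C8, H8, C7, C1, N5 and C6. What can be read from the drawn structures alone? C8 carries the amino group and the oxygen, C6 and C7 are the two methylene ends, and N5 sits between C6 and C1, the carbon with the isopropyl group. Around the ring, C8-H8 breaks, C7-H8 forms as a new bond, and C6-C8 forms as a new bond. C6-N5 drops to a single bond, C1-N5 rises to a double bond, and C7-C1 drops to a single bond.

A sceptic asks next where the structures behind any energy come from. The saddle point and the minima on both sides were optimised at B3LYP-D3(BJ)/def2-SVP, and every other level here is a single point on those structures. Two questions are open: how high is the barrier at the geometry's own level, and how far does the number differ at each other level? Before any number, the terms need fixing: barriers are counted from the separated molecules; unless something else is named they are given in electronic energy, in the gas phase, at B3LYP-D3(BJ)/def2-SVP. The geometry's own level yields a barrier of 29.7 kcal/mol in electronic energy above the separated molecules at B3LYP-D3(BJ)/def2-SVP in the gas phase.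

What does the first single point on the same structures give? It yields a barrier of 36.1 kcal/mol in electronic energy above the separated molecules at B3LYP/def2-SVP//B3LYP-D3(BJ)/def2-SVP in the gas phase. How far does this number stand from the first one? In electronic energy in the gas phase, the change from B3LYP-D3(BJ)/def2-SVP to B3LYP/def2-SVP//B3LYP-D3(BJ)/def2-SVP raises the barrier, counted from the separated molecules, by 6.3 kcal/mol.

A second single point on the same structures is the next test. It yields a barrier of 37.1 kcal/mol in electronic energy above the separated molecules at M06-2X/def2-TZVP//B3LYP-D3(BJ)/def2-SVP in the gas phase. What is the shift here? In electronic energy in the gas phase, the change from B3LYP-D3(BJ)/def2-SVP to M06-2X/def2-TZVP//B3LYP-D3(BJ)/def2-SVP raises the barrier, counted from the separated molecules, by 7.4 kcal/mol.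

One single point remains. It yields a barrier of 37.8 kcal/mol in electronic energy above the separated molecules at ωB97M-V/def2-TZVP//B3LYP-D3(BJ)/def2-SVP in the gas phase. And its shift against the geometry's own level? In electronic energy in the gas phase, the change from B3LYP-D3(BJ)/def2-SVP to ωB97M-V/def2-TZVP//B3LYP-D3(BJ)/def2-SVP raises the barrier, counted from the separated molecules, by 8.0 kcal/mol.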